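I begin at the reactant end of the path, with the two molecules apart in the drawing. I write the step out to have every label in front of me: `C[N+:3](=[CH2:7])[N-:5]C(=O)C(F)(F)F.FC[C:2]#[CH:4]>>C[N:3]1[CH2:7][CH:4]=[C:2](CF)[N:5]1C(=O)C(F)(F)F`. As drawn, from left to right, this step is a 1,3-dipolar cycloaddition of an azomethine imine to an alkyne.

I take the left molecule first. N3 carries a methyl group, a double bond to C7 and a formal plus charge. C7 is a methylene end. N5 is bonded to N3 and carries a formal minus charge. N5 also holds a carbonyl group, and the carbonyl carbon holds a trifluoromethyl group.

Now the right molecule. C2 and C4 share a triple bond. C4 is the terminal carbon and bears a hydrogen. C2 carries the fluoromethyl group.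

Now the product side. C7 is bonded to C4 there, and N5 is bonded to C2. So two bonds form: C7-C4 and N5-C2. The first of these joins carbon to carbon. The second joins nitrogen to carbon. C7-N3 drops to a single bond. C4-C2 drops to a double bond. The product as drawn has one five-membered ring. N3 stands in that ring between C7 and N5 and keeps its methyl group. The carbonyl group stays on N5. The formal charges are gone from the drawing.

That is what the structures give me, and I turn to the calculation. What follows is electronic energy at B3LYP-D3(BJ)/def2-SVP in the gas phase, with each barrier counted from the complex of the two partners, wherever nothing else is named. Bond orders are Wiberg bond orders in the IAO basis. I follow the atoms C7, C4, N5 and C2 from the reactant end onward.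

Where does the transition state lie? The transition state comes at 27% of the stretch of the path in which the bonds change. I stay at that point and look at C7-C4 and N5-C2. 27% of the way along the stretch of the path in which the bonds change, the electronic energy at B3LYP-D3(BJ)/def2-SVP in the gas phase lies 5.4 kcal/mol above the complex of the two partners; C7-C4 measures 2.28 Å (bond order 0.27), N5-C2 measures 2.38 Å (0.19).

How high is the climb to it? The calculation gives a barrier of 5.4 kcal/mol above the complex of the two partners, in electronic energy at B3LYP-D3(BJ)/def2-SVP in the gas phase. Beside it stands a barrier of 8.1 kcal/mol above the complex of the two partners, in electronic energy at ωB97M-V/def2-TZVP//B3LYP-D3(BJ)/def2-SVP in the gas phase.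

Has the transition state come early or late? Early or late is judged here by the bond orders: on average the two forming bonds have come 21% of their way at the transition state (early under 40%, late over 60%), which makes it early; the place on the way, in per cent of the stretch, is a second measure. The path has a single stage.

I go on along the path and look at C7-C4 and N5-C2 again. 74% of the way along the stretch of the path in which the bonds change, the electronic energy at B3LYP-D3(BJ)/def2-SVP in the gas phase lies 29.4 kcal/mol below the complex of the two partners; C7-C4 measures 1.59 Å (bond order 0.93), N5-C2 measures 1.85 Å (0.72). The point at 74% of that stretch is not the path's end: its energy stands 36.6 kcal/mol above the minimum at the product end of the path. In the calculation the step has a reaction energy that comes to -66.0 kcal/mol between the minima at the two ends of the path, in electronic energy at B3LYP-D3(BJ)/def2-SVP in the gas phase.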